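Look at the structures the way the forecaster did, with nothing else in front of you: `CO/[CH:1]=[CH:3]/[CH:7]=[CH:6]/CCC/[CH:2]=[CH:9]/Cl>>CO[C@@H:1]1[CH:3]=[CH:7][C@@H:6]2CCC[C@@H:2]2[C@H:9]1Cl`. As drawn, from left to right, this step is an intramolecular Diels-Alder reaction.

Read the labels with me. C1 carries the methoxy group and C9 carries the chlorine. A chain of three methylene carbons ties C6 to C2. Two bonds form, C1-C9 and C6-C2. C3-C7 rises to a double bond. C1-C3 drops to a single bond, C7-C6 drops to a single bond and C9-C2 drops to a single bond. The product has a six-membered ring fused to a five-membered ring.

What did the forecaster make of this? The forecaster reasoned that the methoxy group on C1 would raise the energy of the diene and would push the largest donor coefficient onto the remote end, C6. The forecaster expected the chlorine on C9 to leave the larger acceptor coefficient on C2. What would that do to the two new bonds? The forecaster concluded that both effects would point the same way as the tether. The forecaster expected C6-C2 to be the tighter of the forming bonds at the transition state. By the same reasoning C1-C9 should stay long.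

And the height of the climb? The forecaster reasoned that a dienophile with no strong acceptor would leave the reaction a barrier to get over. The forecaster thought the tether would help, but that reaching the cis-fused geometry would cost something. And the look of the transition state? The forecaster pictured one bond partly made and the other only beginning. The forecaster concluded that the transition state would be central.

Now to the calculation. It locates a saddle point with a single imaginary frequency of 503i cm-1, and along the path the bonds change in one stage.

Where does the bond between the two ends of the tether stand? The path ends on a C6-C2 distance of 1.56 Å at the product end of the path, and the saddle point stands at a C6-C2 distance of 2.18 Å at the transition state. The forecast of 2.15 Å for C6-C2 turned out 0.03 Å too short, which counts as a hit.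

Turn to the other forming bond, between the carbons that bear the methoxy group and the chlorine. The same path ends on a C1-C9 distance of 1.53 Å at the product end of the path, and the saddle point stands at a C1-C9 distance of 2.27 Å at the transition state. The forecast of 2.50 Å for C1-C9 turned out 0.23 Å too long. Set side by side, C6-C2 at the transition state, 2.18 Å, is shorter than C1-C9, 2.27 Å. What does the motion across the saddle look like? Of the stretching of the two forming bonds in the imaginary mode, C1-C9 makes up 52%.

Lengths are one measure of a saddle point. Bond orders are another, and the charges are IAO charges and the bond orders are of Wiberg's kind, in the IAO basis, at B3LYP-D3(BJ)/def2-SVP. Here the bond order of C1-C9 at the transition state, 0.34, is smaller than that of C6-C2, 0.40. C1-C9 has made 34% of its change in bond order at the transition state, and C6-C2 has made 41% of its change in bond order. The two forming bonds have made 38% of their change in bond order on average, with a synchronicity of 0.91 at the transition state. The blind forecast that the transition state would be central does not hold: the saddle point is early.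

That leaves the energies. For these, unless the sentence names something else, read every energy as electronic energy at ωB97M-V/def2-TZVP on geometries from B3LYP-D3(BJ)/def2-SVP in the gas phase and every barrier as measured from the reactant at its lowest located minimum. What does the whole step come to? The calculation arrives at a reaction energy of -34.6 kcal/mol at ωB97M-V/def2-TZVP//B3LYP-D3(BJ)/def2-SVP in the gas phase, in electronic energy, between the reactant and the product, each at its lowest located minimum. And how high is the climb to the saddle point? On the geometries optimised at B3LYP-D3(BJ)/def2-SVP, the saddle point's and those of the minima on both sides, the barrier in electronic energy above the reactant at its lowest located minimum in the gas phase comes to 25.6 kcal/mol at B3LYP-D3(BJ)/def2-SVP, 34.1 kcal/mol at B3LYP/6-31G(d), 23.4 kcal/mol at PBE0-D3(BJ)/def2-SVP, 26.1 kcal/mol at PBE0-D3(BJ)/def2-TZVP and 30.7 kcal/mol at ωB97M-V/def2-TZVP. The blind forecast of 24.0 kcal/mol for the barrier in electronic energy above the reactant at its lowest located minimum at ωB97M-V/def2-TZVP//B3LYP-D3(BJ)/def2-SVP in the gas phase turned out 6.7 kcal/mol too low.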